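`CC(=O)[C@@H:6]1[CH2:8][C:1](c2ccccc2)=[N:7]1`

C8-C6 breaks, and no bond forms between atoms that were apart in the reactant. The three remaining changes fall on atoms that stay joined: C8-C1 rises to a double bond, N7-C6 rises to a double bond, and C1-N7 drops to a single bond. The whole reaction, with labels on its reacting atoms, is `CC(=O)[C@@H:6]1[CH2:8][C:1](c2ccccc2)=[N:7]1>>CC(=O)/[CH:6]=[N:7]\[C:1](c1ccccc1)=[CH2:8]`.

The reactant, `CC(=O)[C@@H]1CC(c2ccccc2)=N1`, is a four-membered ring of three carbons and one nitrogen, with one double bond in the ring. In the labelled form, `CC(=O)[C@@H:6]1[CH2:8][C:1](c2ccccc2)=[N:7]1`, the ring runs from C6 to C8, on to C1 and N7, and back to C6. C6 is a stereogenic carbon and carries one hydrogen and an acetyl group. C8 is the ring methylene and carries two hydrogens and no other group. C1 is the carbon of the ring double bond and carries a phenyl group. N7, the other end of that double bond, carries no group at all.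

The product, `C=C(/N=C\C(C)=O)c1ccccc1`, is open-chain, and its labelled form is `CC(=O)/[CH:6]=[N:7]\[C:1](c1ccccc1)=[CH2:8]`. The former ring atoms now make an unbranched chain in the sequence C6, N7, C1, C8, with nitrogen inside the chain and a double bond at each end of it. Each group stays on the atom that held it in the reactant. The acetyl group remains on C6, which keeps its one hydrogen and is not stereogenic in the product. The phenyl group remains on C1, which now stands between N7 and C8. C8 is a terminal methylene, joined to the chain at C1 alone. The double bond at C6 is drawn with the acetyl group and C1 on the same side of it.

35 reactions that we have computed ourselves make up a card of this reaction's class: each, as drawn, a four-electron ring opening of a 1-azetine, each with a path that joins its two ends; all of them are computed here along the path that forms the new stereogenic double bond in the (Z) form, start from a 2-methoxy-1-azetine with a group at position 4, a 2-phenyl-1-azetine with a group at position 4, a 4-methyl-1-azetine with a group at position 2 or a 1-azetine with a group at position 3, and have 11 to 15 non-hydrogen atoms in all. A barrier counts from the minimum at the reactant end of the path; all energies are electronic, at ωB97M-V/def2-TZVP//B3LYP-D3(BJ)/def2-SVP in the gas phase. The card's median barrier is 41.9 kcal/mol, and eight of ten of its barriers lie between 37.4 kcal/mol and 43.8 kcal/mol. How far such an estimate carries, the members show: left out in turn and given the median of the others, they are missed by 1.8 kcal/mol on the mean; for 69% of them the estimate lies within two kcal/mol. This reaction's own estimate, made without it, is 42.0 kcal/mol. The calculation gives a barrier of 37.1 kcal/mol. Against the card's middle eight tenths this barrier lies under the span's lower end. At 4.9 kcal/mol too high, the estimate's miss is larger than the card's mean error of 1.8 kcal/mol. At the saddle point, for C8-C6 eight of ten of the card's reactions have 2.15 Å to 2.23 Å, the card estimates 2.16 Å, and the calculation gives 2.15 Å. The saddle point is central, judged by how far the bond changes have come.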